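Can you walk me through how these two molecules join into a ring, and how high the energy climbs on the way?

Gladly, and we will take it one atom at a time, starting at the reactant end with the drawing itself: `C/[N+:8]([CH2-:1])=[CH:9]/[C:3](C)=O.C[C:6](C)=[CH2:4]>>C[N:8]1[CH2:1][C:6](C)(C)[CH2:4][C@H:9]1[C:3](C)=O`.

Read the first partner outward from the nitrogen. N8 bears a methyl group and the formal positive charge. It is joined by a single bond to C1, a methylene carbon with the formal negative charge, and by a double bond to C9. C9 bears one hydrogen and C3, the carbon of a carbonyl group that also carries a methyl group. Now the second partner. C4 is a methylene end, joined by a double bond to C6, and C6 carries two methyl groups.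

Compare the two sides of the arrow. Two bonds form, C9-C4 and C1-C6. C4-C6 drops to a single bond, and so does N8-C9. On the right no formal charge remains. The product is a five-membered ring of one nitrogen and four carbons.

The step drawn here, read from left to right, is a 1,3-dipolar cycloaddition of an azomethine ylide to an alkene.

Two conventions, and then we walk the path. Unless something else is named, an energy here is an electronic energy at B3LYP-D3(BJ)/def2-SVP in the gas phase and a barrier is counted from the complex of the two partners. By bond order is meant the Wiberg bond order in the IAO basis, by charge the IAO charge.

Look first at the pairs C9 and C4, and C1 and C6, the atoms that are to join. 3% of the way along the stretch of the path in which the bonds change, the electronic energy at B3LYP-D3(BJ)/def2-SVP in the gas phase lies 4.7 kcal/mol above the complex of the two partners; C9-C4 measures 2.79 Å (bond order 0.06), C1-C6 measures 2.70 Å (0.07).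

Where does the transition state for joining C9 to C4 and C1 to C6 lie? 39% of the stretch of the path in which the bonds change lies before the transition state.

How high does the transition state for closing C9-C4 and C1-C6 stand? The calculation gives a barrier of 11.0 kcal/mol above the complex of the two partners, in electronic energy at B3LYP-D3(BJ)/def2-SVP in the gas phase. Beside it stands a barrier of 13.4 kcal/mol above the complex of the two partners, in electronic energy at ωB97M-V/def2-TZVP//B3LYP-D3(BJ)/def2-SVP in the gas phase.

What share of their change have C9-C4 and C1-C6 made at the transition state? The two forming bonds have made 32% of their change in bond order at the transition state, on average: by that measure (under 40% early, over 60% late) it is early; where it lies on the way, in per cent of the stretch, is another measure.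

The transition state is s-cis: the oxygen of the non-reacting carbonyl group on C9 stands on the same side of its bond to C9 as the double bond to N8. Along the path the bonds change in one stage.

Look again at C9-C4 and C1-C6, now on the product side of the transition state. 74% of the way along the stretch of the path in which the bonds change, the electronic energy at B3LYP-D3(BJ)/def2-SVP in the gas phase lies 6.0 kcal/mol below the complex of the two partners; C9-C4 measures 2.12 Å (bond order 0.65), C1-C6 measures 1.74 Å (0.84).

From the point at 74% of that stretch the energy has 30.3 kcal/mol yet to fall to the minimum at the product end of the path. The step as drawn carries a reaction energy of -36.3 kcal/mol between the minima at the two ends of the path, in electronic energy at B3LYP-D3(BJ)/def2-SVP in the gas phase. With the geometries unchanged, a better level, ωB97M-V/def2-TZVP, gives this step a reaction energy of -44.6 kcal/mol.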